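Look at the reactant `C[CH:4]([C:5](O)=[O:1])[CH:6](N)[OH:9]` and see which groups sit where. C4 carries a methyl group, the carboxylic acid carbon C5 and the carbon C6. C5 bears the carbonyl oxygen O1 and a hydroxyl group. C6 bears an amino group and the oxygen O9, and O9 holds the hydrogen H9. Trace the chain O1, C5, C4, C6, O9, H9 and you have counted six atoms; these are the atoms that form the ring of the transition state.

What has to happen to reach `C[CH:4]=[C:5](O)[OH:1]` and `N[CH:6]=[O:9]`? O1-H9 forms. H9-O9 breaks. C4-C6 breaks. C6-O9 rises to a double bond, C5-C4 rises to a double bond, and C5-O1 drops to a single bond. The molecule splits into two fragments, and the hydrogen changes from one oxygen to the other.

What would you expect from the structures alone? A forecaster who saw only the drawings reasoned that the loop of reacting atoms would let all the movements pass through one transition state, so the path should run in a single stage. The forecaster argued that a hydrogen passing between two oxygens should move easily, so O1-H9 was expected to change before C4-C6. The forecaster pictured the hydrogen about midway at the saddle point, and it reasoned that the transition state should therefore be central. On the height, the forecaster thought the amino group on C6 would support the growing carbonyl and ease the cleavage. The forecaster judged the acid carbonyl oxygen to be a weaker base than an amine nitrogen, so the climb was expected to stay costly all the same.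

Now walk along the path with me. Two conventions before we start: the level is B3LYP-D3(BJ)/def2-SVP in the gas phase and the energies are given in electronic energy, unless something else is named; a barrier is counted from the minimum at the reactant end of the path. Also, by bond order is meant the Wiberg bond order in the IAO basis, by charge the IAO charge.

Where do the three bonds stand near the beginning of the stretch? Watch the carbon-carbon distance and the place of H9 between its two oxygens: at 25% of the stretch of the path in which the bonds change the electronic energy at B3LYP-D3(BJ)/def2-SVP in the gas phase is 15.3 kcal/mol above the minimum at the reactant end of the path, with O1-H9 at 1.63 Å (bond order 0.12), H9-O9 at 0.99 Å (0.74), C4-C6 at 1.93 Å (0.67).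

How high is the top? The calculation finds a 25.8 kcal/mol barrier in electronic energy above the minimum at the reactant end of the path at B3LYP-D3(BJ)/def2-SVP in the gas phase. With the energy taken again on the same geometries, the result is a 33.1 kcal/mol barrier in electronic energy above the minimum at the reactant end of the path at ωB97M-V/def2-TZVP//B3LYP-D3(BJ)/def2-SVP in the gas phase. On the height, then, the blind forecast of 32.0 kcal/mol for the barrier in electronic energy above the minimum at the reactant end of the path at B3LYP-D3(BJ)/def2-SVP in the gas phase was 6.2 kcal/mol too high.

And where on the stretch does the top lie? The transition state comes at 64% of the stretch of the path in which the bonds change. As to its position, the blind forecast that the transition state would be central holds: judged by how far the bond changes have come, the transition state is central.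

Next, step beyond the saddle point and ask which oxygen now holds H9 and how distant C6 is from C4: at 74% of the stretch of the path in which the bonds change the electronic energy at B3LYP-D3(BJ)/def2-SVP in the gas phase is 22.2 kcal/mol above the minimum at the reactant end of the path, with O1-H9 at 1.03 Å (bond order 0.62), H9-O9 at 1.41 Å (0.24), C4-C6 at 2.42 Å (0.15).

Do the two bonds to hydrogen go their own ways? For this pair, along the path H9-O9 and O1-H9 change together. What about the carbon-carbon bond against the hydrogen? The blind forecast that O1-H9 would change before C4-C6 along the path has the numbers leaning against it: they put C4-C6 ahead, though not by enough on every measure for a firm call.

One question is left: how many stages does the path have? The forecast that the path would run in one stage holds: the path has a single stage.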